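Which bonds are made and broken in `COC[C@H:3](C)/[CH:2]=[CH:4]\[CH:9]=[CH2:7]>>COC/[C:3](C)=[CH:2]\[CH:4]=[CH:9]/[CH3:7]`, and what does the calculation give for the barrier of this step?

As drawn, from left to right, this step is a [1,5]-sigmatropic hydrogen shift.

H3-C7 has to be made and H3-C3 has to be broken, and H3 is the hydrogen in both of these bonds. The reactant is an open chain. Its conjugated diene runs through C2, C4, C9 and C7, with the double bonds C2-C4 and C9-C7 joined by the single bond C4-C9. C7 is the terminal methylene carbon of this diene and bears two hydrogens, while C2, C4 and C9 bear one hydrogen each. The double bond C2-C4 is drawn cis, with C3 and C9 on the same side of it.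

C3 is the saturated carbon attached to the diene at C2. Beyond C2 and H3 it bears a methyl group and a methoxymethyl group, the latter attached through its methylene carbon. These four different substituents make C3 a stereocentre, drawn with one defined configuration. The methyl group and the methoxymethyl group take part in none of the bond changes as drawn.

C3 and C7 are the two ends of a chain of five carbons, and H3 stands on C3 in the reactant. Along this chain, C3-C2 rises to a double bond, C2-C4 drops to a single bond, C4-C9 rises to a double bond and C9-C7 drops to a single bond.

The product is a conjugated diene with new double bonds at C3-C2 and C4-C9. C3 now bears the methyl and methoxymethyl groups and no hydrogen, and it is no longer a stereocentre. C7, now holding the former H3, is a methyl group on C9. The new double bond at C3-C2 is drawn with C4 cis to the methoxymethyl group, and the one at C4-C9 is drawn with C2 and C7 cis.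

In this class one molecule passes through the saddle point; level, geometries and harmonic frequencies: B3LYP-D3(BJ)/def2-SVP; an ideal gas, 298.15 K, 1 atm; barriers count from the reactant at its lowest located minimum. Added here are the changes in zero-point energy and thermal enthalpy and the entropy term, which is minus the temperature times the change in entropy. The barrier goes from 34.3 kcal/mol in electronic energy to 32.9 kcal/mol in free energy: by -1.4 kcal/mol. 610 reactions of the class are counted: their median correction is -1.9 kcal/mol, and four of five run from -2.9 kcal/mol to -1.1 kcal/mol; here it lies inside that range. Taking 1.9 kcal/mol off the electronic barrier of each of these reactions gave the one in free energy to within 1.0 kcal/mol in at least four cases in five: the margin to keep. 34.3 kcal/mol less 1.9 kcal/mol leaves 32.4 kcal/mol; computed: 32.9 kcal/mol; the gap, 0.5 kcal/mol, lies inside the margin.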